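`C[C@H:3]1[C:7](=O)[CH:2]=[C:8]1[N+](=O)[O-]`

Take a ring of four carbon atoms and read off what sits on it. C3 carries a methyl group and a hydrogen. Its neighbour C7 is a carbonyl carbon, and its other neighbour C8 carries the nitro group. C2, with one hydrogen, is joined to C8 by the ring's double bond.

Here is the step as drawn: `C[C@H:3]1[C:7](=O)[CH:2]=[C:8]1[N+](=O)[O-]>>C/[CH:3]=[C:8](/[N+](=O)[O-])[CH:2]=[C:7]=O`.

What has to change? C7-C3 breaks, and that opens the ring. C7-C2 rises to a double bond. C8-C3 rises to a double bond as well, and C2-C8 drops to a single bond. The methyl group stays on C3, the nitro group stays on C8, and C7 keeps its oxygen.

As drawn, from left to right, this step is an electrocyclic ring opening of a cyclobutenone to a vinylketene.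

So you have two open questions. How high is the barrier for this step, and how far does that number differ from one level to another? Now, where do the geometries come from? The saddle point and the minima on both sides were optimised at B3LYP-D3(BJ)/def2-SVP, and every other level you meet today is a single point on those geometries.

We need a convention before any energy: here the level is B3LYP-D3(BJ)/def2-SVP in the gas phase, energies are told in electronic energy and a barrier is measured from the reactant at its lowest located minimum, save where something else is named. So how high is the step? The calculation gives it a 25.4 kcal/mol barrier at B3LYP-D3(BJ)/def2-SVP in the gas phase, in electronic energy, above the reactant at its lowest located minimum. Keep the geometries and turn to the next level, and you read a 25.8 kcal/mol barrier at B3LYP/def2-SVP//B3LYP-D3(BJ)/def2-SVP in the gas phase, in electronic energy, above the reactant at its lowest located minimum. Now take another functional on the same basis set, which brings a 30.5 kcal/mol barrier at ωB97X-D/def2-SVP//B3LYP-D3(BJ)/def2-SVP in the gas phase, in electronic energy, above the reactant at its lowest located minimum. Stay with that functional and turn to the other basis set: the step has a 29.7 kcal/mol barrier at ωB97X-D/6-311+G(d,p)//B3LYP-D3(BJ)/def2-SVP in the gas phase, in electronic energy, above the reactant at its lowest located minimum. One functional remains, and for it you write down a 28.1 kcal/mol barrier at M06-2X/6-311+G(d,p)//B3LYP-D3(BJ)/def2-SVP in the gas phase, in electronic energy, above the reactant at its lowest located minimum.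

And what about the far end of the path? Go through the levels in the same order. You begin with a reaction energy of -15.0 kcal/mol at B3LYP-D3(BJ)/def2-SVP in the gas phase, in electronic energy, between the reactant and the product, each at its lowest located minimum. Next stands a reaction energy of -14.7 kcal/mol at B3LYP/def2-SVP//B3LYP-D3(BJ)/def2-SVP in the gas phase, in electronic energy, between the reactant and the product, each at its lowest located minimum. Then you have a reaction energy of -9.0 kcal/mol at ωB97X-D/def2-SVP//B3LYP-D3(BJ)/def2-SVP in the gas phase, in electronic energy, between the reactant and the product, each at its lowest located minimum. After that comes a reaction energy of -8.7 kcal/mol at ωB97X-D/6-311+G(d,p)//B3LYP-D3(BJ)/def2-SVP in the gas phase, in electronic energy, between the reactant and the product, each at its lowest located minimum. The last entry is a reaction energy of -11.6 kcal/mol at M06-2X/6-311+G(d,p)//B3LYP-D3(BJ)/def2-SVP in the gas phase, in electronic energy, between the reactant and the product, each at its lowest located minimum.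

Now back to the barriers: how does each one stand against the geometry's own level? Keep the same order once more. In electronic energy in the gas phase, the change from B3LYP-D3(BJ)/def2-SVP to B3LYP/def2-SVP//B3LYP-D3(BJ)/def2-SVP moves the barrier, counted from the reactant at its lowest located minimum, by 0.4 kcal/mol: the two values count as about the same. Next, in electronic energy in the gas phase, the change from B3LYP-D3(BJ)/def2-SVP to ωB97X-D/def2-SVP//B3LYP-D3(BJ)/def2-SVP raises the barrier, counted from the reactant at its lowest located minimum, by 5.1 kcal/mol. Then, in electronic energy in the gas phase, the change from B3LYP-D3(BJ)/def2-SVP to ωB97X-D/6-311+G(d,p)//B3LYP-D3(BJ)/def2-SVP raises the barrier, counted from the reactant at its lowest located minimum, by 4.3 kcal/mol. And to close, in electronic energy in the gas phase, the change from B3LYP-D3(BJ)/def2-SVP to M06-2X/6-311+G(d,p)//B3LYP-D3(BJ)/def2-SVP raises the barrier, counted from the reactant at its lowest located minimum, by 2.7 kcal/mol.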